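`COC[C:4](=[C:9]=[O:8])[C:6](C)=[O:3].C[C:10](C(F)(F)F)=[O:1]>>COC[C:4]1=[C:6](C)[O:3][C@@:10](C)(C(F)(F)F)[O:1][C:9]1=[O:8]`

`C[C:6](=[O:3])[C:4](CC#N)=[C:9]=[O:8].C[C:10](C(F)(F)F)=[O:1]>>C[C:6]1=[C:4](CC#N)[C:9](=[O:8])[O:1][C@@:10](C)(C(F)(F)F)[O:3]1`

The two reactions shown share their class: either one, taken from left to right as drawn, is a [4+2] cycloaddition of an alpha-oxoketene with a carbonyl compound to a 1,3-dioxin-4-one.

The second molecule on the left-hand side is the same in the methoxymethyl member and the cyanomethyl member: a ketone whose carbonyl carbon C10, double-bonded to O1, carries a methyl group and a trifluoromethyl group. The first molecule on the left-hand side of each member is an alpha-oxoketene: C4 is double-bonded to the ketene carbon C9, which is double-bonded to O8, and C4 is singly bonded to the acetyl carbon C6, which is double-bonded to O3. The right-hand side of each member is a single molecule with a six-membered ring. That ring runs through C4, C6, O3, C10, O1 and C9, in this order. Two bonds are new on the right-hand side: O3-C10 and C9-O1. C6-C4 rises to a double bond, while O3-C6, C4-C9 and C10-O1 each drop to a single bond. The one group that is changed is the substituent on C4: a methoxymethyl group in the methoxymethyl member, a cyanomethyl group in the cyanomethyl member. On the left-hand side it stands directly on C4, an atom whose bonds change, between C6 and C9. On the right-hand side it stands on the same atom, now a ring carbon. The methylene carbon of the group is bonded to C4; the methoxy oxygen and the cyano carbon are each bonded to that methylene carbon.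

What is compared throughout is the electronic reaction energy in the gas phase; reaction energies are ranked with their signs, the more negative being the lower, and not ranked at 1.0 kcal/mol or less apart; right-hand side less left-hand side, taken between the separate, relaxed molecules of the two sides: that is either member's reaction energy; the same structures, those optimised at B3LYP-D3(BJ)/def2-SVP, are used at both levels.

At B3LYP-D3(BJ)/def2-SVP, -34.0 kcal/mol is computed as the reaction energy of the methoxymethyl member, -34.9 kcal/mol as that of the cyanomethyl member; neither is named as the lower, since 0.9 kcal/mol is too close to call.

For the reaction energy at B3LYP-D3(BJ)/def2-TZVP the calculation returns -23.2 kcal/mol for the methoxymethyl member and -25.3 kcal/mol for the cyanomethyl member, so that the cyanomethyl member lies 2.1 kcal/mol lower.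

Run the cyanomethyl member's reaction forwards and the methoxymethyl member's backwards, on paper: the energy of that exchange is the cyanomethyl member's reaction energy less the methoxymethyl member's.

As the level changes, the methoxymethyl member's reaction energy shifts by +10.8 kcal/mol, the cyanomethyl member's by +9.6 kcal/mol; the difference reads -0.9 kcal/mol at B3LYP-D3(BJ)/def2-SVP and -2.1 kcal/mol at B3LYP-D3(BJ)/def2-TZVP and so changes by 1.2 kcal/mol.

From 470 reactions of this class 828 pairs were formed and counted: 0.5 kcal/mol is the median size of a difference's change, 7.5 kcal/mol that of a reaction energy's shift; in eight pairs out of ten the change is 1.0 kcal/mol or less; ranking is possible at B3LYP-D3(BJ)/def2-SVP for 555 pairs: at B3LYP-D3(BJ)/def2-TZVP the ranking comes out the same in 506, opposite in none, too close to call in 49; this pair is one of the pairs counted for the class.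

Given a further pair from this class, the difference at B3LYP-D3(BJ)/def2-SVP is kept as the estimate at B3LYP-D3(BJ)/def2-TZVP, with 1.0 kcal/mol either way covering eight cases out of ten; of the 555 ranked pairs the ranking survives in 506; one reaction energy alone shifts by 7.5 kcal/mol in the median, at least double the 0.5 kcal/mol of a difference; the 1.0 kcal/mol reflects how the differences scatter, not how accurate either level is.

Held against that rule, this pair's difference changes by 1.2 kcal/mol, outside the rule's 1.0 kcal/mol; and a ranking is possible at B3LYP-D3(BJ)/def2-TZVP (the cyanomethyl member lower) but not at B3LYP-D3(BJ)/def2-SVP.

How often such an estimate holds was counted on some computed cases of the class; for further cases it may hold less often.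

With the geometries unchanged, a better level, ωB97M-V/def2-TZVP, gives reaction energies of -31.4 kcal/mol for the methoxymethyl member and -33.3 kcal/mol for the cyanomethyl member.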